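Start at the reactant end of the path, before any bond has started to change. The whole step, with its reacting atoms labelled, is `CO[C:1](=O)[C@:2]1(C)[CH:8]=[CH:7][CH:6]=[C:5]1C(F)(F)F>>CO[C:1](=O)[C@:5]1(C(F)(F)F)[C:2](C)=[CH:8][CH:7]=[CH:6]1`. The molecule at this end is `CO[C:1](=O)[C@:2]1(C)[CH:8]=[CH:7][CH:6]=[C:5]1C(F)(F)F`, a methyl ester on a ring of five carbons: C2, C8, C7, C6 and C5. C2 is the one ring carbon with four single bonds: to C8, to C5, to a methyl group and to C1, the carbonyl carbon of the ester group, which also carries the methoxy group. The other four ring carbons make up a diene: C8 has a double bond to C7, C7 a single bond to C6, and C6 a double bond to C5. C8, C7 and C6 each carry one hydrogen, and C5 carries a trifluoromethyl group. The carbon that holds the ester group, C2, therefore stands directly next to the carbon that holds the trifluoromethyl group, C5. At the other end stands `CO[C:1](=O)[C@:5]1(C(F)(F)F)[C:2](C)=[CH:8][CH:7]=[CH:6]1`, an isomer of the same ring. There C5 is the ring carbon with four single bonds: to C2, to C6, to the trifluoromethyl group and to C1 of the ester group. C2 keeps its methyl group and has a double bond to C8, and C7 has a double bond to C6.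

As drawn, from left to right, this step is a [1,5]-sigmatropic shift of an acyl group around a cyclopentadiene ring.

The group that changes place is the ester group, attached through C1, and the methoxy group and the carbonyl oxygen stay on C1 at both ends. One bond forms and one breaks: C1-C5 forms and C1-C2 breaks. The double bonds of the ring change place as well. C2-C8 rises to a double bond, and C6-C7 rises to a double bond. C5-C6 drops to a single bond, and C7-C8 drops to a single bond. C2 and C5 stay bonded to each other, and the ring keeps its five carbons. The methyl group stays on C2 and the trifluoromethyl group stays on C5. C8 and C6, the ring neighbours of these two carbons, carry only their hydrogens at both ends. How far have C1-C5 and C1-C2 each come at the saddle point?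

How far a bond has come means the share that it has made of its change in Wiberg bond order between the path's two ends; energies are electronic, at B3LYP-D3(BJ)/def2-SVP, in the gas phase, counted from the minimum at the reactant end of the path. This step's barrier is 31.5 kcal/mol and its reaction energy +0.8 kcal/mol. At the saddle point C1-C5 measures 1.92 Å (bond order 0.40) and C1-C2 measures 1.94 Å (bond order 0.40). The 97 steps of its class, computed alike, have a median of 50% for how far the two forming and breaking bonds have come at the saddle point, and eight of ten lie between 48% and 52%; here it is 50% on the mean: this step lies inside that span. Cut in two at their median reaction energy, -1.7 kcal/mol, these steps stand so: the half with the lower reaction energies has its saddle points at a median of 49%, the other half at 50%: within a point of each other: in this class the two halves do not part; this step is of the half with the higher reaction energies. Three classes computed alike, in the order of their median reaction energies, each with that median and with the median of how far the bonds have come at its saddle points: 47 steps of the kind a 1,3-dipolar cycloaddition of a nitrile ylide to an alkyne: -91.4 kcal/mol, 16%; 124 steps of the kind a transfer of two hydrogens from formic acid to a carbonyl group, drawn as one step: -17.4 kcal/mol, 42%; this step's own class, 97 steps: -1.7 kcal/mol, 50%. A next step of this step's class has 2 points to allow for around the class's median: eight of ten or more of its steps keep within that.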